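`CC(C)C/[C:7](=[C:4](\C)[CH3:2])[CH:9]=[O:1]`

Two methyl groups stand on C4 in the reaction `CC(C)C/[C:7](=[C:4](\C)[CH3:2])[CH:9]=[O:1]>>CC(C)C/[C:7]([C:4](C)=[CH2:2])=[CH:9]/[OH:1]`, and the one built on C2 carries H2, while an isobutyl group stands on C7 next to the formyl group made of C9 and O1.

The step drawn here, read from left to right, is a [1,5] sigmatropic shift of hydrogen from a methyl group, cis to the carbonyl group, to the oxygen of an enone or enal, giving a dienol.

On the left stands an enal: C9 is an aldehyde carbon double-bonded to O1, and the alkene unit joins C4 to C7. The isobutyl group on C7 stands cis to the unlabelled methyl group on C4. On the right stands a dienol: C2 is now a methylene end, C2-C4 and C7-C9 are its two alkene units, and O1 with H2 forms a hydroxyl group on C9. O1 stands trans to the isobutyl group across C7-C9. The new bond on the product side is H2-O1, and the bond gone from the reactant side is H2-C2. C2 holds three hydrogens on the left and two on the right; O1 holds none on the left and one on the right. In the same step C2-C4 rises to a double bond and C7-C9 rises to a double bond. C4-C7 drops to a single bond, and C9-O1 drops to a single bond. No formal charge stands on either side.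

Everything here is at B3LYP-D3(BJ)/def2-SVP in the gas phase, the geometries and harmonic frequencies too; for both reaction energies the reactant side's energy is taken off the product side's: a difference between the reactant and the product, each at its lowest located minimum; in this class one molecule becomes another; free energies are for ideal gases at 298.15 K, each species at 1 atm. The electronic reaction energy of this step, 9.3 kcal/mol, becomes 10.3 kcal/mol in free energy: the correction amounts to +1.0 kcal/mol. The entropy term alone comes to +0.5 kcal/mol: as many molecules leave as entered, and what changes is mostly vibration; the remaining +0.5 kcal/mol of the correction comes from zero-point energy and thermal enthalpy. Over 14,077 computed steps of every class in which one molecule becomes another (up to 26 non-hydrogen atoms), the median of the corrections is 0.0 kcal/mol and four in five fall between -1.7 kcal/mol and +2.8 kcal/mol; so a step of no known class is estimated by its electronic reaction energy unchanged, with 2.8 kcal/mol as the margin. The 153 steps counted for this class have their median correction at +1.3 kcal/mol, and four in five of the corrections lie between +0.9 kcal/mol and +1.9 kcal/mol; this step lies inside that range. On a further step of the class the estimate of the reaction energy in free energy is its electronic reaction energy plus 1.3 kcal/mol, give or take 0.6 kcal/mol (how far that range reaches from its median); what the margin covers is the correction's spread, not the error of a reaction energy. Worked on this step, the rule by the count of molecules keeps 9.3 kcal/mol; computed: 10.3 kcal/mol; 1.0 kcal/mol apart, inside the count's margin of 2.8 kcal/mol. The class's rule, worked likewise: 9.3 kcal/mol plus 1.3 kcal/mol gives 10.6 kcal/mol, 0.3 kcal/mol from the computed 10.3 kcal/mol, inside the class's margin of 0.6 kcal/mol; of the two the class's rule lands nearer.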